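The bonds to be made and broken are read off `C1C[C:7]1([OH:8])[CH3:9]>>[CH4:9].C1C[C:7]1=[O:8]`: C9-H8 forms, while O8-H8 and C9-C7 break. In this step a carbon-hydrogen bond forms, a carbon-carbon bond breaks, a hydrogen-oxygen bond breaks and a carbon-oxygen single bond becomes a double bond; the steps of its class, steps that start from one molecule, taken from two public data sets and computed anew, all share this pattern of bonds between the same elements. For the class it counts which bonds change and which of them share an atom, nothing else in the molecule; no member has more than 10 non-hydrogen atoms. The reactant is methylcyclopropanol, a tertiary alcohol built on a three-membered carbon ring. One ring atom, C7, carries both substituents, the hydroxyl oxygen O8 and the methyl carbon C9, and its other two bonds run to the two ring methylene carbons. C7 bears no hydrogen of its own. H8 is the hydroxyl hydrogen on O8, and C9 bears three hydrogens. All three species are neutral and are drawn with no formal charge. At the saddle point C7, O8, H8 and C9 form a ring of four atoms. The step yields two molecules. Methane is C9 with the former H8 as its new fourth hydrogen. In cyclopropanone, the ketone, C7-O8 rises to a double bond, and C7 is the carbonyl carbon of a three-membered ring, with O8 bearing nothing further. Both barriers count from the minimum at the reactant end of the path, at B3LYP-D3(BJ)/def2-SVP in the gas phase, with geometries and harmonic frequencies of that level; in this class one molecule passes through the saddle point. No vibration is ever at rest; what all of them keep at absolute zero is the zero-point energy, and its change enters the barrier. A correction of -5.9 kcal/mol leads from this step's barrier of 94.9 kcal/mol in electronic energy to 89.0 kcal/mol with zero-point energy. Among 191 steps of this class the correction runs from -5.7 kcal/mol to -3.9 kcal/mol in four cases of five, with -4.9 kcal/mol as its median; the step told here lies under that range. Taking 4.9 kcal/mol off the electronic barrier of each of these steps gave the one with zero-point energy to within 1.0 kcal/mol in at least four cases in five: the margin to keep. Here: 90.0 kcal/mol with the median correction, 89.0 kcal/mol by the calculation: 1.0 kcal/mol apart, inside the margin; the margin is the longer of that range's two sides from the median, so a step beyond the end nearer the median can still lie inside it.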